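In `[CH2:13]=[CH:4][CH2:10][O:6][c:8]1[cH:2][cH:12][c:5](N(C)C)[cH:11][cH:3]1` an allyl group hangs on the ether oxygen O6, which sits on ring carbon C8. The dimethylamino group stands on C5, opposite C8 in the six-membered ring. C2 is the ring carbon next to C8 and carries a hydrogen.

What must happen to reach `[CH2:10]=[CH:4][CH2:13][C@H:2]1[CH:12]=[C:5](N(C)C)[CH:11]=[CH:3][C:8]1=[O:6]`? C2-C13 forms and O6-C10 breaks. C8-O6 rises to a double bond, as does C10-C4, while C4-C13 drops to a single bond. Six of the labelled atoms make up a ring at the transition state, in a chair shape.

How high would the climb be, judged from the structures alone? The forecaster reasoned that the cost should come from the ring giving up part of its cyclic stabilisation and from stretching the carbon-oxygen bond while the new carbon-carbon bond was still weak. It reasoned that the ring should steady the negative character growing on O6. The amino group was expected to push electron density into the ring, which the forecaster thought should make C2 the better nucleophile toward C13 and should bring the barrier down somewhat, but the premise about C2 is mistaken: C2 is meta to the amino group, which donates mainly to the carbons ortho and para to it.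

And the energy of the step as a whole? The forecaster thought that the new carbonyl group would be strong enough to pay for the lost ring stabilisation, so that the step should release some energy. The amino group on C5 was expected to add a small further stabilisation to the dienone.

A convention is needed for the energies: unless something else is named, an energy here is an electronic energy at ωB97M-V/def2-TZVP on geometries from B3LYP-D3(BJ)/def2-SVP in the gas phase, and a barrier is counted from the reactant at its lowest located minimum. On that footing the saddle point stands at a barrier of 39.6 kcal/mol in electronic energy above the reactant at its lowest located minimum at ωB97M-V/def2-TZVP//B3LYP-D3(BJ)/def2-SVP in the gas phase. As to this height, the blind forecast of 28.5 kcal/mol for the barrier in electronic energy above the reactant at its lowest located minimum at ωB97M-V/def2-TZVP//B3LYP-D3(BJ)/def2-SVP in the gas phase came out 11.1 kcal/mol too low. The two sides of the step are separated by a 6.4 kcal/mol reaction energy in electronic energy between the separate, relaxed molecules of the two sides at ωB97M-V/def2-TZVP//B3LYP-D3(BJ)/def2-SVP in the gas phase. The blind forecast of -6.0 kcal/mol for the reaction energy in electronic energy between the separate, relaxed molecules of the two sides at ωB97M-V/def2-TZVP//B3LYP-D3(BJ)/def2-SVP in the gas phase came out 12.4 kcal/mol too low.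

From where else can the count start? Taken along the path itself, the calculation finds a barrier of 38.1 kcal/mol in electronic energy above the minimum at the reactant end of the path at ωB97M-V/def2-TZVP//B3LYP-D3(BJ)/def2-SVP in the gas phase.

What does the kind of energy do to the number? With vibrations included, going from electronic energy to electronic energy with zero-point energy at B3LYP-D3(BJ)/def2-SVP in the gas phase lowers the barrier, counted from the reactant at its lowest located minimum, by 1.6 kcal/mol. One kind further, going from electronic energy to enthalpy at B3LYP-D3(BJ)/def2-SVP in the gas phase lowers the barrier, counted from the reactant at its lowest located minimum, by 1.9 kcal/mol.

The free energy of activation is the difference in free energy between the saddle point and the starting minimum, thermal and entropic terms included. For this step, going from electronic energy to free energy (harmonic, 1 atm) at B3LYP-D3(BJ)/def2-SVP in the gas phase moves the barrier, counted from the reactant at its lowest located minimum, by 0.6 kcal/mol, which counts as about the same. Treating the low modes differently leaves a barrier of 38.6 kcal/mol in free energy (low modes after Grimme, 1 atm) above the reactant at its lowest located minimum at ωB97M-V/def2-TZVP//B3LYP-D3(BJ)/def2-SVP in the gas phase. The other standard state gives a barrier of 38.6 kcal/mol in free energy (low modes after Grimme, 1 M) above the reactant at its lowest located minimum at ωB97M-V/def2-TZVP//B3LYP-D3(BJ)/def2-SVP in the gas phase.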